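Start with the bonds you have to make and break, and read their labels off the reaction as drawn: `c1ccc([C:10]([CH:6]=[C:7]=[O:5])=[O:4])cc1.c1csc([CH:8]=[O:1])c1>>c1ccc([C:10]2=[CH:6][C:7](=[O:5])[O:1][C@H:8](c3cccs3)[O:4]2)cc1`. The step drawn here, read from left to right, is a [4+2] cycloaddition of an alpha-oxoketene with a carbonyl compound to a 1,3-dioxin-4-one.

What are the two molecules? The left one, `[O:5]=[C:7]=[CH:6][C:10](=[O:4])c1ccccc1`, carries a phenyl ring on C10. C10 is a carbonyl carbon with O4 doubly bonded to it, and its third neighbour is C6. C6 bears one hydrogen and is doubly bonded to C7, and C7 is doubly bonded to O5, which makes up the ketene end of the molecule. The right one, `[O:1]=[CH:8]c1cccs1`, is an aldehyde: C8 bears one hydrogen and a thiophene ring, joined through the ring carbon next to sulfur, and C8 is doubly bonded to O1.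

Which atoms take part? The chain O4, C10, C6, C7 offers its two ends, O4 and C7, and the aldehyde offers C8 and O1. O4-C8 forms, and C7-O1 forms: those are the two new bonds. No bond breaks outright. C8-O1 drops to a single bond. Along the chain, O4-C10 drops to a single bond, C6-C7 drops to a single bond, and C10-C6 rises to a double bond.

What is new in the product, `[O:5]=[C:7]1[CH:6]=[C:10](c2ccccc2)[O:4][C@@H:8](c2cccs2)[O:1]1`? It has a six-membered ring of O4, C10, C6, C7, O1 and C8. C8 now bears the two ring oxygens O1 and O4 beside its hydrogen and the thiophene ring, and it is a stereocentre, drawn as one enantiomer. C7 bears the carbonyl oxygen O5 and the ring oxygen O1, and C10 bears the phenyl ring and the ring oxygen O4.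

Counted from the complex of the two partners: electronic energies, gas phase, geometries from B3LYP-D3(BJ)/def2-SVP throughout. A complex of the two molecules lies 9.9 kcal/mol below them at B3LYP-D3(BJ)/def2-SVP, and the saddle point 0.6 kcal/mol below them: counted from the separated molecules the barrier would be negative, so the barriers here count from the complex. The depth of the complex is no sharp number here: in a double-zeta basis close partners borrow each other's basis functions, and that lowers both the complex and the transition state by a few kcal/mol against the separated molecules. 9.3 kcal/mol at B3LYP-D3(BJ)/def2-SVP, 12.0 kcal/mol at ωB97M-V/def2-TZVP: this step's barrier moves by +2.7 kcal/mol between the two. Of its class 248 steps are computed alike: for them that move has a median of +3.2 kcal/mol, and eight of ten lie between +2.1 kcal/mol and +3.8 kcal/mol: this step lies inside that span. In eight of ten or more of these steps the class's median, added to the barrier at B3LYP-D3(BJ)/def2-SVP, gave the barrier at ωB97M-V/def2-TZVP to within 1.1 kcal/mol: on a next step of the class computed alike allow for that much. On this step itself 9.3 kcal/mol with the median added gives 12.5 kcal/mol, 0.5 kcal/mol from the 12.0 kcal/mol at ωB97M-V/def2-TZVP: within that allowance; with nothing added the two barriers lie 2.7 kcal/mol apart; this step is one of the 248 steps counted.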